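Let me read the drawing. I have `C=CC[N:1]=[N+:4]=[N-:2]` and `CS(=O)(=O)[C:5](C)=[CH2:7]`. N1 carries the allyl group. N4 stands in the middle of the azide and carries no substituent. N2 is the bare terminal nitrogen. On the alkene, C5 carries a methyl group and the methylsulfonyl group. C7 is a bare methylene end. The two ends of the azide differ, and the two ends of the alkene differ. That gives me two orientations to write down.

I take the first: `C=CC[N:1]=[N+:4]=[N-:2].CS(=O)(=O)[C:5](C)=[CH2:7]>>C=CC[N:1]1[N:4]=[N:2][CH2:7][C@:5]1(C)S(C)(=O)=O`. Here N1-C5 forms and N2-C7 forms. The substituted carbon lands on the substituted nitrogen. The product is `C=CCN1N=NC[C@]1(C)S(C)(=O)=O`. Now the second: `C=CC[N:1]=[N+:4]=[N-:2].CS(=O)(=O)[C:5](C)=[CH2:7]>>C=CC[N:1]1[N:4]=[N:2][C@:5](C)(S(C)(=O)=O)[CH2:7]1`. Here N1-C7 forms and N2-C5 forms. The substituted carbon lands on the terminal nitrogen. The product is `C=CC[N:1]1[CH2:7][C@@:5](C)(S(C)(=O)=O)[N:2]=[N:4]1`. Both products hold a five-membered ring of N1, N4, N2, C5 and C7. Each path makes two carbon-nitrogen bonds, and the paths differ in the pairing. In both, N1-N4 drops to a single bond. In both, the double bond between C5 and C7 drops to a single bond.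

What would a forecaster make of this from the structures alone? The forecaster reasoned that the sulfonyl group would pull density from the double bond most strongly at the remote carbon. It expected C7 to be the electrophilic end. It thought that C5 would be less receptive with two groups on it. The forecaster argued that the allyl group would push density onto N1. It expected N2 to be the accepting end. N1 should then pair with C7, and N2 should pair with C5. It reasoned that N1 with its allyl chain would meet too many groups at C5 in the other pairing. The forecaster expected that the path forming N1-C7 and N2-C5 would have the lower barrier.

I fix the convention: unless the sentence names something else, read every energy as electronic energy at ωB97M-V/def2-TZVP on geometries from B3LYP-D3(BJ)/def2-SVP in the gas phase and every barrier as measured from the separated molecules. On the barriers, the blind forecast that the substituted carbon at terminal nitrogen path would have the lower barrier does not hold: the barrier in electronic energy above the separated molecules at ωB97M-V/def2-TZVP//B3LYP-D3(BJ)/def2-SVP in the gas phase on the substituted carbon at terminal nitrogen path, 16.0 kcal/mol, and that on the substituted carbon at substituted nitrogen path, 16.2 kcal/mol, are about the same.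

I go to the saddle points. Each has a ring of five reacting atoms. I also need a convention for bonds and atoms: bond orders are Wiberg bond orders in the IAO basis and charges are IAO charges, at B3LYP-D3(BJ)/def2-SVP. I start with the pairing N1-C5 and N2-C7. N1-C5 has covered 34% of the way to its product bond order at the transition state of the substituted carbon at substituted nitrogen path, and N2-C7 has covered 44% of the way to its product bond order. Now the pairing N1-C7 and N2-C5. N1-C7 has covered 35% of the way to its product bond order at the transition state of the substituted carbon at terminal nitrogen path, and N2-C5 has covered 30% of the way to its product bond order. I note the position on the path. The transition state is early in both paths.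

Now I put the two barriers beside each other. The barrier in electronic energy above the separated molecules at ωB97M-V/def2-TZVP//B3LYP-D3(BJ)/def2-SVP in the gas phase of the substituted carbon at substituted nitrogen path and that of the substituted carbon at terminal nitrogen path lie 0.2 kcal/mol apart, which counts as about the same. The substituted carbon at terminal nitrogen path and the substituted carbon at substituted nitrogen path lie too close to name a winner.

What differs between the two transition states? I go atom by atom. I begin with the nitrogen that carries the allyl group. The charge on N1 at the transition state of the substituted carbon at terminal nitrogen path, -0.18 e, and that at the transition state of the substituted carbon at substituted nitrogen path, -0.19 e, are about the same. Then the terminal nitrogen. The charge on N2 at the transition state of the substituted carbon at terminal nitrogen path, -0.20 e, is more negative than that at the transition state of the substituted carbon at substituted nitrogen path, -0.16 e. Then the carbons, path by path. Here I find C5 with a charge of -0.17 e at the transition state of the substituted carbon at substituted nitrogen path and C7 with a charge of -0.29 e. On the other path I find C5 with a charge of -0.23 e at the transition state of the substituted carbon at terminal nitrogen path and C7 with a charge of -0.23 e.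

The products come next. The reaction energy in electronic energy between the separate, relaxed molecules of the two sides at ωB97M-V/def2-TZVP//B3LYP-D3(BJ)/def2-SVP in the gas phase on the substituted carbon at substituted nitrogen path, -32.8 kcal/mol, is higher than that on the substituted carbon at terminal nitrogen path, -34.1 kcal/mol. One look remains, at the barriers again. The barrier in electronic energy above the separated molecules at B3LYP-D3(BJ)/def2-SVP in the gas phase on the substituted carbon at terminal nitrogen path, 7.3 kcal/mol, and that on the substituted carbon at substituted nitrogen path, 7.3 kcal/mol, are about the same.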